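Two reactants are compared, the trifluoroacetyl member `C[C:4]#[N+][CH-:2][C:9](C(=O)C(F)(F)F)=[C:6](C)[CH3:8]` and the phenoxy member `C[C:4]#[N+:1][CH-:2][C:9](Oc1ccccc1)=[C:6](C)[CH3:8]`. In both, C4 carries a methyl group and stands in a triple bond to a positively charged nitrogen. That nitrogen is joined to C2, the carbon with the formal negative charge. C2 is bonded to C9, and C9 is double-bonded to C6, which carries two methyl groups, C8 being one of them. The group that differs stands on C9. In one member it is a trifluoroacetyl group, attached through its carbonyl carbon; in the other it is a phenoxy group, attached through oxygen. The products are drawn as `[CH2:8]=[C:6](C)/[C:9](=[CH:2]\N=[CH:4]\C)C(=O)C(F)(F)F` and `[CH2:8]=[C:6](C)/[C:9](=[CH:2]\[N:1]=[CH:4]\C)Oc1ccccc1`. H8 moves between two carbons: H8-C8 breaks and H8-C4 forms. C9 neither gains nor loses a bond in this step, but it stands next to both C6 and C2. C8-C6 rises to a double bond, C9-C2 rises to a double bond, C6-C9 drops to a single bond, and the triple bond between C4 and the nitrogen drops to a double bond. The varied group therefore sits on an atom of the chain that links the two reacting carbons, with C8 two bonds from C9 and C4 three bonds from it.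

Three questions are open. What does exchanging the group on C9 do to the barrier? How far have the two bonds to H8 come at each transition state? Where does each step end?

For the energies that come next, unless something else is named, barriers are counted from the reactant at its lowest located minimum and given in electronic energy, in the gas phase, at ωB97M-V/def2-TZVP//B3LYP-D3(BJ)/def2-SVP. In the calculation, going from the phenoxy member to the trifluoroacetyl member lowers the barrier in electronic energy above the reactant at its lowest located minimum at ωB97M-V/def2-TZVP//B3LYP-D3(BJ)/def2-SVP in the gas phase by 5.1 kcal/mol, from 15.9 kcal/mol to 10.8 kcal/mol.

The transition states come next, and here the bond orders are of Wiberg's kind, in the IAO basis, at B3LYP-D3(BJ)/def2-SVP. The breaking bond H8-C8 stands on C8, and the forming bond H8-C4 stands on C4. How far has each come in the trifluoroacetyl member? H8-C8 and H8-C4 are about equally far along at the transition state of the trifluoroacetyl member. The same question goes to the phenoxy member, with its oxygen on C9: at the transition state of the phenoxy member, H8-C8 and H8-C4 are about equally far along. Set side by side, the two members are about the same in the mean share of their change in bond order that the two forming and breaking bonds have made, the share of its change in bond order that H8-C4 has made, the share of its change in bond order that H8-C8 has made and the synchronicity, all at the transition state.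

The end of the step is the remaining question. For the computed end points, the reaction energy in electronic energy between the reactant and the product, each at its lowest located minimum at ωB97M-V/def2-TZVP//B3LYP-D3(BJ)/def2-SVP in the gas phase for the phenoxy member, -25.8 kcal/mol, is higher than that for the trifluoroacetyl member, -28.2 kcal/mol. Returning to the barriers, the barrier in electronic energy above the reactant at its lowest located minimum at B3LYP-D3(BJ)/def2-SVP in the gas phase for the trifluoroacetyl member, 7.7 kcal/mol, is lower than that for the phenoxy member, 13.4 kcal/mol.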